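Student: What happens to the atoms along the path of this reaction?

Tutor: Begin at the reactant end, with every bond as it is drawn on the left of this reaction: `Fc1ccccc1[NH2+:1][BH3-:4].COC[N:2]=[CH2:3]>>Fc1ccccc1[NH:1][BH2:4].COC[NH:2][CH3:3]`. The step drawn here, read from left to right, is a transfer of two hydrogens from an amine borane to an imine.

Take the left side atom by atom. One molecule is `[BH3-:4][NH2+:1]c1ccccc1F`. Its N1 stands on a benzene ring that carries a fluorine on the neighbouring ring carbon. N1 also holds H1, another hydrogen and B4, and B4 holds H4 and two other hydrogens. As drawn, N1 bears a formal positive charge and B4 a formal negative charge. The other molecule is `[CH2:3]=[N:2]COC`. Here N2 is joined to the methylene end C3 by a double bond, and its remaining neighbour is the carbon of a methoxymethyl group.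

Now read the right side, where `[BH2:4][NH:1]c1ccccc1F` and `[CH3:3][NH:2]COC` stand. H1 has moved from N1 to N2, and H4 has moved from B4 to C3. Two bonds break, H1-N1 and B4-H4. Two bonds form, H1-N2 and H4-C3. C3-N2 drops to a single bond. The formal charges on N1 and B4 are gone. N1 keeps its other hydrogen, and B4 keeps its other two. The ring, the fluorine and the methoxymethyl group carry no labels and stand unchanged on the right.

Now for the numbers. Unless something else is named, barriers are counted from the complex of the two partners and given in electronic energy, in the gas phase, at B3LYP-D3(BJ)/def2-SVP. By bond order is meant the Wiberg bond order in the IAO basis.

Look at H1 and H4, each with its two bonds. In the calculation, 2% of the way along the stretch of the path in which the bonds change, the electronic energy at B3LYP-D3(BJ)/def2-SVP in the gas phase lies 7.9 kcal/mol above the complex of the two partners; H1-N2 measures 1.63 Å (bond order 0.16), H4-C3 measures 2.06 Å (0.06), H1-N1 measures 1.06 Å (0.72), B4-H4 measures 1.23 Å (0.90).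

Where does the transition state lie on the way? The transition state comes at 33% of the stretch of the path in which the bonds change.

How high is that saddle point? The calculation gives a barrier of 14.9 kcal/mol at B3LYP-D3(BJ)/def2-SVP in the gas phase, in electronic energy, above the complex of the two partners. Beside it stands a barrier of 20.0 kcal/mol at ωB97M-V/def2-TZVP//B3LYP-D3(BJ)/def2-SVP in the gas phase, in electronic energy, above the complex of the two partners.

How far have the bond changes come at the transition state? Judged by how far the bond changes have come at the transition state, 34% on average (under 40% early, over 60% late), the transition state is early; the per cent of the stretch says where it lies on the way, which is another measure.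

Take the two bonds at H1. H1-N1 and H1-N2 are about equally far along at the transition state.

Now take the two bonds at H4. At the transition state, B4-H4 and H4-C3 are about equally far along.

The path runs in one stage.

Now turn to N2 and C3, the atoms that receive H1 and H4. On the computed path, 95% of the way along the stretch of the path in which the bonds change, the electronic energy at B3LYP-D3(BJ)/def2-SVP in the gas phase lies 20.1 kcal/mol below the complex of the two partners; H1-N2 measures 1.01 Å (bond order 0.87), H4-C3 measures 1.12 Å (0.87), H1-N1 measures 1.97 Å (0.03), B4-H4 measures 1.94 Å (0.07). The point at 95% of that stretch is not the path's end: its energy stands 9.7 kcal/mol above the minimum at the product end of the path. The step as drawn has a -29.8 kcal/mol reaction energy at B3LYP-D3(BJ)/def2-SVP in the gas phase, in electronic energy, between the minima at the two ends of the path.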